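`COC(=O)[C:5]1=[C:2](c2ccccc2F)[N:8](C)[C:1](=[O:4])[C:10]1=[O:3]>>COC(=O)[C:5](/[C:2](c1ccccc1F)=[N:8]/C)=[C:10]=[O:3].[C-:1]#[O+:4]`

`COC(=O)[C:5]1=[C:2](OC)[N:8](C)[C:1](=[O:4])[C:10]1=[O:3]>>COC(=O)[C:5](/[C:2](OC)=[N:8]/C)=[C:10]=[O:3].[C-:1]#[O+:4]`

As drawn, from left to right, either reaction is a loss of carbon monoxide from a pyrrole-2,3-dione to an imidoylketene.

The ring is common to both the 2-fluorophenyl member and the methoxy member: five atoms, one nitrogen and four carbons. Going round it, N8 carries a methyl group and is bonded to C1, a carbonyl carbon with O4 on it. C1 is bonded to C10, a second carbonyl carbon with O3 on it. C10 is bonded to C5, which carries the methyl ester group, and C5 is joined by a double bond to C2, which closes the ring back to N8.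

In both reactions two bonds break, N8-C1 and C1-C10, and no bond forms. C1 leaves with O4 as carbon monoxide, and C1-O4 rises to a triple bond. In the open chain that remains, N8-C2 rises to a double bond, C5-C2 drops to a single bond and C10-C5 rises to a double bond. C10 is now the ketene end of the chain, and N8 with its methyl group is the imine end.

The one group that differs sits on C2. In the 2-fluorophenyl member it is a benzene ring bonded through carbon, with fluorine on the ring position beside that bond; in the methoxy member it is a methyl group bonded through oxygen. No bond to C2 forms or breaks, but C2 is the atom shared by N8-C2 and C5-C2, and it stands one bond from N8-C1. The group stays on C2, so each member gives its own imidoylketene, and carbon monoxide is the same from both.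

The barriers are given in electronic energy, in the gas phase; at 1.0 kcal/mol or less a gap counts as too close to call; either member's barrier starts from the reactant at its lowest located minimum; one set of geometries, from B3LYP-D3(BJ)/def2-SVP, serves both levels. At B3LYP-D3(BJ)/def2-SVP the barrier is 45.4 kcal/mol for the 2-fluorophenyl member and 46.6 kcal/mol for the methoxy member, a gap of 1.2 kcal/mol with the 2-fluorophenyl member as the lower. At ωB97M-V/def2-TZVP the calculation gives 42.7 kcal/mol for the 2-fluorophenyl member and 43.3 kcal/mol for the methoxy member: 0.6 kcal/mol apart, and so too close to call. From B3LYP-D3(BJ)/def2-SVP to ωB97M-V/def2-TZVP the 2-fluorophenyl member's barrier moves by -2.7 kcal/mol and the methoxy member's by -3.3 kcal/mol; the methoxy member's barrier less the 2-fluorophenyl member's makes a gap of +1.2 kcal/mol before the change and of +0.6 kcal/mol after, a move of 0.6 kcal/mol. With 202 pairs of 139 reactions of this class counted, the median size of a barrier's move is 2.7 kcal/mol, that of a gap's move 0.5 kcal/mol; 1.0 kcal/mol or less is the move of eight gaps in ten; counted over the 139 pairs whose gap is called at B3LYP-D3(BJ)/def2-SVP: the same order at ωB97M-V/def2-TZVP in 118, the other order in none, too close to call in 21; this pair is among those counted. Turning to a further pair of the class, carry the gap over from B3LYP-D3(BJ)/def2-SVP to ωB97M-V/def2-TZVP unchanged and allow 1.0 kcal/mol, which covers eight cases of ten; a barrier by itself moves by 2.7 kcal/mol in the median, at least twice as far as a gap (0.5 kcal/mol); none of these numbers says how accurate either level is. Here the gap moves by 0.6 kcal/mol, which is within the allowance of 1.0 kcal/mol; the 2-fluorophenyl member has the lower barrier at B3LYP-D3(BJ)/def2-SVP; at ωB97M-V/def2-TZVP the two are too close to call.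

How often such an estimate holds was counted on some computed cases of the class; for further cases it may hold less often.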